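`C[C@H:8]1[CH2:2][NH:6][C@@H:7]1N`

The ring of atoms in which the bonds change is drawn in the reactant: four atoms, with C8 bonded to C2, C2 to N6, N6 to C7 and C7 back to C8, all by single bonds. The reaction as drawn: `C[C@H:8]1[CH2:2][NH:6][C@@H:7]1N>>C/[CH:8]=[CH:7]/N.[NH:6]=[CH2:2]`. In this step, as in every member of its class, a carbon-carbon bond breaks, a carbon-nitrogen bond breaks, a carbon-carbon single bond becomes a double bond and a carbon-nitrogen single bond becomes a double bond; the members are steps that start from one molecule, all from two public data sets and recomputed here. The class takes in which changing bonds share an atom and leaves out all else in a structure; in size the members go up to 9 non-hydrogen atoms.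

Now the reactant, `C[C@H:8]1[CH2:2][NH:6][C@@H:7]1N`, atom by atom. C8 bears a methyl group and one hydrogen, and it is a stereocentre as drawn. C2 is a methylene. N6 is the ring's one nitrogen, a secondary amine nitrogen with one hydrogen. C7 bears an amino group and one hydrogen, is the second stereocentre, and has two nitrogens on it: N6 in the ring and the amino nitrogen outside it. The two bonds that break lie opposite each other in the ring: C8-C2 and C7-N6. The other two ring bonds stay as links between their atoms: C7-C8 rises to a double bond, and C2-N6 rises to a double bond. One molecule gives two. The first product is the open-chain enamine `C/[CH:8]=[CH:7]/N`, with the methyl group on C8 and the amino group on C7 trans across the new double bond and one hydrogen on each of these carbons. The second is methanimine, `[CH2:2]=[NH:6]`, with two hydrogens on C2 and one on N6.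

The two barriers told here count from the minimum at the reactant end of the path; in this class one molecule passes through the saddle point; all at B3LYP-D3(BJ)/def2-SVP, geometries and harmonic frequencies too, as an ideal gas at 298.15 K and 1 atm. To the electronic barrier are added the changes in zero-point energy and thermal enthalpy and the entropy term, which is minus the temperature times the change in entropy. This step has an electronic barrier of 63.3 kcal/mol; in free energy it stands at 59.0 kcal/mol: a correction of -4.3 kcal/mol. A lone molecule gives up neither its translation nor much of its rotation on the way up, so the entropy term stays small: -1.0 kcal/mol. Among 77 steps of this class the correction runs from -4.7 kcal/mol to -2.2 kcal/mol in four cases of five, with -3.5 kcal/mol as its median; the step told here lies inside that range. To estimate a further step of this class, take 3.5 kcal/mol off its electronic barrier and expect to be within 1.3 kcal/mol, as for at least four in five counted steps. What the median correction gives here, 59.8 kcal/mol, misses the computed 59.0 kcal/mol by 0.8 kcal/mol: inside the margin.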